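`CC[C:6]#[N+:8][CH2-:2].C/[N:1]=[CH:5]/CC(F)F`

An ethyl group sits on C6 and a methylene end, C2, on N8 of the nitrile ylide, while a methyl group sits on N1 and a 2,2-difluoroethyl group on C5 of the imine, in the reaction as drawn: `CC[C:6]#[N+:8][CH2-:2].C/[N:1]=[CH:5]/CC(F)F>>CC[C:6]1=[N:8][CH2:2][N:1](C)[C@H:5]1CC(F)F`. The step drawn here, read from left to right, is a 1,3-dipolar cycloaddition of a nitrile ylide to an imine. The nitrile ylide `[CH2-:2][N+:8]#[C:6]CC` is drawn with a carbon-nitrogen triple bond at C6, a formal positive charge on N8 and a formal negative charge on C2. The imine `C/[N:1]=[CH:5]/CC(F)F` has a double bond, C5-N1, with one hydrogen on C5, and its methyl and difluoroethyl groups stand trans across that bond. The two fluorine atoms are separated from C5 by a methylene group. The product side holds one molecule, `CC[C:6]1=[N:8][CH2:2][N:1](C)[C@H:5]1CC(F)F`, a five-membered ring with two nitrogen atoms. Two bonds form: C6-C5 joins the carbon of the ylide's triple bond to the imine carbon, and C2-N1 joins the methylene end to the imine nitrogen. No bond breaks as drawn. C5-N1 drops to a single bond, and the ylide's triple bond appears as a double bond in the ring. Both formal charges are gone from the product. C5 now bears four different groups and is drawn as a stereocentre of one configuration. The geometries, the harmonic frequencies and the energies all come from one level, B3LYP-D3(BJ)/def2-SVP in the gas phase; in this class two molecules become one; a reaction energy here is the product side's energy less the reactant side's, taken between the separate, relaxed molecules of the two sides; 298.15 K, every species an ideal gas at 1 atm. For this step the calculation gives a reaction energy of -65.3 kcal/mol in electronic energy and of -45.2 kcal/mol in free energy: its correction is +20.1 kcal/mol. By itself the entropy term is +15.7 kcal/mol: of two molecules' translation and rotation only one molecule's is left in the product; the remaining +4.4 kcal/mol of the correction comes from zero-point energy and thermal enthalpy. Over 22,021 computed steps of every class in which two molecules become one (up to 28 non-hydrogen atoms), around a median of +18.1 kcal/mol, four in five of the corrections lie from +16.1 kcal/mol to +19.7 kcal/mol; where no class is known, add 18.1 kcal/mol to the electronic reaction energy and keep a margin of 2.0 kcal/mol. That count is mostly of cycloadditions, though, and a whole class of any kind can lie outside its margin, often at about 15 kcal/mol. Set apart as this class, 45 counted steps show a median correction of +19.3 kcal/mol, with +18.7 kcal/mol to +20.1 kcal/mol for four in five; this step's own correction lies at the upper end of that range. For a further step of the class: add 19.3 kcal/mol to its electronic reaction energy to obtain the one in free energy; margin 0.8 kcal/mol, that range's farthest reach from its median; it is the correction's spread that the margin measures: how accurate the reaction energy is at this level is another matter. The coarser rule, worked on this step, gives -47.2 kcal/mol where the calculation has -45.2 kcal/mol: 2.0 kcal/mol apart, inside the coarser rule's margin of 2.0 kcal/mol. By the class's rule the estimate is -65.3 kcal/mol plus 19.3 kcal/mol, or -46.0 kcal/mol: a gap of 0.8 kcal/mol to the computed -45.2 kcal/mol, inside that rule's margin of 0.8 kcal/mol; on this step the class's rule is the closer of the two.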